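Student: Which bonds change when this carbonyl oxide meets this alkene, and what does the calculation give for the step?

Tutor: Look at what sits on the reacting atoms in the drawing, `[CH2:8]=[O+:1][O-:4].c1ccc(S[CH:9]=[CH2:6])cc1>>c1ccc(S[C@H:9]2[CH2:8][O:1][O:4][CH2:6]2)cc1`: the phenylthio group stands on C9, while C6 and C8 are each a methylene end. As drawn, from left to right, this step is a 1,3-dipolar cycloaddition of a carbonyl oxide to an alkene.

The left side holds two molecules. In the carbonyl oxide `[CH2:8]=[O+:1][O-:4]`, C8 carries a double bond to O1, the middle atom, which bears the formal positive charge; the terminal oxygen O4 bears the formal negative charge. In the alkene `[CH2:6]=[CH:9]Sc1ccccc1`, the double bond lies between C9 and C6, and the sulfur links C9 to a phenyl ring.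

The right side holds one molecule, `c1ccc(S[CH:9]2[CH2:8][O:1][O:4][CH2:6]2)cc1`, a saturated five-membered ring of three carbons and two oxygens, with the phenylthio group as its substituent. Two bonds form. C8-C9 forms between the methylene end of the carbonyl oxide and the alkene carbon bearing sulfur. O4-C6 forms between the terminal oxygen and the methylene end of the alkene. C8-O1 drops to a single bond, and C9-C6 drops to a single bond. O1 and O4 are drawn without formal charge on the product side, and C9 carries a stereo mark there only because the atom labels tell its two identical ring arms apart; it is not a stereocentre.

Geometries, harmonic frequencies and energies are all computed at B3LYP-D3(BJ)/def2-SVP in the gas phase; a reaction energy here is the product side's energy less the reactant side's, taken between the separate, relaxed molecules of the two sides; in this class two molecules become one. The correction of this step is +5.7 kcal/mol: its reaction energy is -65.3 kcal/mol in electronic energy and -59.6 kcal/mol with zero-point energy. Zero-point energy is what vibrations hold even at absolute zero; one molecule made from two has more vibrations than the two had together. Leaving the class aside and counting all 22,029 computed steps in which two molecules become one, none larger than 28 non-hydrogen atoms, the median of the corrections is +4.5 kcal/mol and four in five fall between +3.4 kcal/mol and +5.6 kcal/mol; for a step whose class is not counted, that gives: electronic reaction energy plus 4.5 kcal/mol, margin 1.1 kcal/mol. That margin comes from the classes counted, most of them cycloadditions, and holds less often outside them. Set apart as this class, 241 counted steps show a median correction of +5.1 kcal/mol, with +4.5 kcal/mol to +5.5 kcal/mol for four in five; the step told here stands over that range. Knowing the class sharpens the estimate: add 5.1 kcal/mol to the electronic reaction energy of a further step to reach the one with zero-point energy, margin 0.6 kcal/mol, as far as that range reaches from the median; such a margin covers the correction alone and says nothing of how accurate either reaction energy is. Worked on this step, the rule by the count of molecules gives -60.8 kcal/mol; computed: -59.6 kcal/mol; 1.2 kcal/mol apart, outside the count's margin of 1.1 kcal/mol. The class's rule yields -65.3 kcal/mol plus 5.1 kcal/mol, that is -60.2 kcal/mol, and leaves 0.6 kcal/mol to the computed -59.6 kcal/mol: inside the class's margin of 0.6 kcal/mol; of the two the class's rule lands nearer; since the class's margin is the longer side of the class's range, a step beyond the end nearer the median can still lie inside that margin.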